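For the step `O=c1o[cH:8][cH:1][cH:4][cH:7]1.NC(=O)[CH:6]=[CH2:5]>>NC(=O)[C@@H:6]1[C@@H:8]2OC(=O)[C@@H:7]([CH:4]=[CH:1]2)[CH2:5]1`, which bonds change, how high is the barrier and what does the transition state look like?

On seeing the structures, the forecaster thought that the ring carbons C8, C1, C4 and C7 would act as a four-carbon diene and that C6 and C5 would act as the dienophile. The step drawn here, read from left to right, is a Diels-Alder reaction of a 2-pyrone with an alkene. Partner A is `O=c1[cH:7][cH:4][cH:1][cH:8]o1`, which bears C1, C4, C7 and C8, and partner B is `[CH2:5]=[CH:6]C(N)=O`, which bears C5 and C6. Read off the drawing, two bonds form, C7-C5 and C8-C6. C4-C1 rises to a double bond, and C7-C4, C1-C8 and C5-C6 each drop to a single bond. In partner A, C7 stands next to the ring carbonyl and C8 next to the ring oxygen. In partner B, C6 carries the amide group and C5 is a bare methylene end.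

The forecaster reasoned that partner A would be somewhat electron-poor and would have to give up delocalization in its ring. It thought that this should make partner A a sluggish diene and push the barrier upward. The forecaster judged that the amide group would activate the double bond of partner B only moderately. From these two points it inferred a figure for the climb from the complex of the two partners.

The forecaster expected the two forming bonds to be unequal. It reasoned that C5 would be the more electrophilic end of the double bond and that C7-C5 would be unencumbered. It concluded that C7-C5 should be the shorter and more advanced bond and that C8-C6 would lag and be longer. The forecaster argued that the loss of delocalization would rule out a very early transition state; it concluded that the transition state would be central.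

Now to the saddle point itself. The optimised structure carries a single imaginary frequency of 491i cm-1. Within that mode, C7-C5 makes up 47% of the stretching of the two forming bonds in the imaginary mode, and C8-C6 makes up 53% of the stretching of the two forming bonds in the imaginary mode.

How long are the two forming bonds at this point? The structure has C7-C5 measuring 2.20 Å at the transition state. For this bond, the forecast of 2.18 Å for C7-C5 is 0.02 Å shorter than the calculated value and counts as a hit. The other forming bond comes in with C8-C6 measuring 2.18 Å. The forecast of 2.42 Å for C8-C6 is 0.24 Å longer than the calculated value. Side by side, C7-C5 at the transition state, 2.20 Å, and C8-C6, 2.18 Å, are about the same. Toward the end of the path the calculation reaches C7-C5 measuring 1.56 Å at the product end of the path and C8-C6 measuring 1.55 Å.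

Charges are IAO charges and bond orders are Wiberg bond orders in the IAO basis, at B3LYP-D3(BJ)/def2-SVP. How far have the forming bonds come at the saddle point? The structure shows C7-C5 with a bond order of 0.39 at the transition state and C8-C6 with a bond order of 0.39. In terms of progress, C7-C5 has made 41% of its change in bond order, and C8-C6 has made 40% of its change in bond order. On average the two forming bonds stand at 40% of their change in bond order, with a synchronicity of 0.99 at the transition state. At the transition state, C7-C5 and C8-C6 are about equally far along. Around the ring of partner A the saddle point has C4-C1 with a bond order of 1.51 at the transition state, C7-C4 with a bond order of 1.34 and C1-C8 with a bond order of 1.33. The double bond of partner B appears there as C5-C6 with a bond order of 1.44.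

What does the whole path look like? Along the path C7-C5 and C8-C6 change together, and the path runs in one stage. As for the position of the saddle point on that path, the blind forecast that the transition state would be central holds: this is a central transition state.

That leaves the energies. The level is ωB97M-V/def2-TZVP//B3LYP-D3(BJ)/def2-SVP in the gas phase, the energies are given in electronic energy and a barrier is counted from the complex of the two partners, unless something else is named. Over the whole step the calculation arrives at a reaction energy of -23.7 kcal/mol at ωB97M-V/def2-TZVP//B3LYP-D3(BJ)/def2-SVP in the gas phase, in electronic energy, between the minima at the two ends of the path. Reaching the saddle point means bending both partners out of their resting shapes. The electronic distortion energy of partner A at B3LYP-D3(BJ)/def2-SVP in the gas phase, 22.5 kcal/mol, is larger than that of partner B, 12.2 kcal/mol. The counterweight to that cost is an electronic interaction energy of -21.5 kcal/mol between the two distorted partners at the transition state at B3LYP-D3(BJ)/def2-SVP in the gas phase.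

How high, finally, is the barrier? Keeping the structures of the saddle point and of the minima on both sides as B3LYP-D3(BJ)/def2-SVP gave them, the barrier in electronic energy above the complex of the two partners in the gas phase is 22.5 kcal/mol at B3LYP-D3(BJ)/def2-SVP, 24.0 kcal/mol at M06-2X/def2-TZVP, 26.2 kcal/mol at ωB97X-D/6-311+G(d,p), 27.0 kcal/mol at ωB97X-D/def2-TZVP and 24.9 kcal/mol at ωB97M-V/def2-TZVP. The blind forecast of 22.0 kcal/mol for the barrier in electronic energy above the complex of the two partners at ωB97M-V/def2-TZVP//B3LYP-D3(BJ)/def2-SVP in the gas phase lies 2.9 kcal/mol under the calculated value.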